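`[CH2:4]=[N+:6]=[N-:2].FC(F)(F)[C:5]#[N:3]>>FC(F)(F)[C:5]1=[N:3][N:2]=[N:6][CH2:4]1` is the hydrogen member, and `C[CH:4]=[N+:6]=[N-:2].FC(F)(F)[C:5]#[N:3]>>C[C@H:4]1[N:6]=[N:2][N:3]=[C:5]1C(F)(F)F` is the methyl member. Taken from left to right as drawn, the one reaction is a 1,3-dipolar cycloaddition of a diazo compound to a cyano group and so is the other.

Both the hydrogen member and the methyl member have the same cyano partner on the left-hand side: C5 bears a trifluoromethyl group and is triple-bonded to N3. Beside it stands a diazo compound, with C4 double-bonded to N6, which carries the positive formal charge, and N6 double-bonded to N2, which carries the negative one. The right-hand side of each reaction is one molecule, a five-membered ring running through C4, C5, N3, N2 and N6 and back to C4, with neither formal charge left. Two bonds are new on that side, C4-C5 and N2-N3. No bond between two labelled atoms is gone, yet two are drawn differently: C4-N6 drops to a single bond, and C5-N3 is a double bond on the right-hand side. The one group that is changed stands on C4. In the hydrogen member, C4 bears two hydrogens on each side of the reaction; in the methyl member, it bears one hydrogen and a methyl group on each side. The methyl group therefore sits directly on an atom whose bonds change, on the left-hand side and in the ring on the right-hand side.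

For both members the reaction energy is taken between the separate, relaxed molecules of the two sides, right-hand side less left-hand side; the structures of reactants and products were optimised once, at B3LYP-D3(BJ)/def2-SVP, and their harmonic frequencies come from that level too; neither the level nor the medium changes: each number is a reaction energy at B3LYP-D3(BJ)/def2-SVP in the gas phase; reaction energies are ranked with their signs, the more negative being the lower, and not ranked at 1.0 kcal/mol or less apart; each free energy is that of ideal gases at 1 atm and 298.15 K; two molecules end as one in both reactions: translation and rotation are given up for vibration, a loss of entropy that the free energy counts and the electronic energy does not.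

The hydrogen member's reaction energy in electronic energy amounts to -18.9 kcal/mol, the methyl member's to -21.5 kcal/mol: the methyl member is lower in reaction energy by 2.6 kcal/mol.

Taken in free energy, the reaction energy is -3.6 kcal/mol in the hydrogen member's case and -4.7 kcal/mol in the methyl member's; the methyl member's reaction energy is the lower of the two, by 1.1 kcal/mol.

Subtracting the hydrogen member's reaction energy from the methyl member's gives the energy of a formal exchange: the methyl member's reaction forwards, the hydrogen member's backwards.

Between electronic energy and free energy the shifts in reaction energy are +15.3 kcal/mol for the hydrogen member, +16.8 kcal/mol for the methyl member; with its sign, the difference is -2.6 kcal/mol before and -1.1 kcal/mol after the change, 1.5 kcal/mol apart.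

For 47 pairs from 39 reactions of the class, signs aside, the median is 17.2 kcal/mol for a reaction energy's shift and 0.5 kcal/mol for a difference's change, and 1.3 kcal/mol bounds the change in eight pairs out of ten; for the 38 pairs that can be ranked in electronic energy, the ranking in free energy is the same in 29, reversed in none and too close to call in 9; this pair is part of that count.

On a further pair from this class, no correction is applied: the difference in electronic energy is taken over in free energy, and eight times out of ten that misses by 1.3 kcal/mol or less; of the 38 ranked pairs the ranking survives in 29; for a single reaction energy the median shift is 17.2 kcal/mol, two times the difference's 0.5 kcal/mol or more; the counts compare one setting with the other and give no verdict on the harmonic treatment.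

This pair: a change of 1.5 kcal/mol in the difference, outside the 1.3 kcal/mol that covers eight pairs in ten; in electronic energy as in free energy, the lower reaction energy belongs to the methyl member.

How often such an estimate holds was counted on some computed cases of the class; for further cases it may hold less often.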